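`O=C(C(F)(F)F)/[CH:2]=[S+:7]/[O-:8].C[C:4](C)=[CH:9]CC#N`

The ring in which the bonds change has five atoms, C2, S7 and O8 from the one molecule and C4 and C9 from the other, and the step runs `O=C(C(F)(F)F)/[CH:2]=[S+:7]/[O-:8].C[C:4](C)=[CH:9]CC#N>>C[C:4]1(C)[C@@H:2](C(=O)C(F)(F)F)[S:7][O:8][C@H:9]1CC#N`.

Which atoms meet? On the left, S7 carries a positive formal charge and O8 a negative one, and C2 bears the carbonyl group with its trifluoromethyl group. C4 bears two methyl groups, and C9 bears the cyanomethyl group. Two bonds form, C2-C4 and O8-C9. C2-S7 drops to a single bond, and C4-C9 drops to a single bond. In the product, S7 is bonded to C2 and O8 within a ring of five atoms.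

The step drawn here, read from left to right, is a 1,3-dipolar cycloaddition of a sulfine (a thiocarbonyl oxide) to an alkene. This sulfine has two forms, and this step starts from the one with the larger group on carbon across from the oxygen; its barrier and reaction energy count from that form alone.

The saddle point is endo, with the carbonyl group on C2 s-cis to the C2-S7 bond. How high does it stand, and what becomes of that number as the kind of energy changes? The answer starts from a convention: unless something else is named, an energy here is an electronic energy at ωB97M-V/def2-TZVP on geometries from B3LYP-D3(BJ)/def2-SVP in the gas phase and a barrier is counted from the separated molecules. On that footing, the step has a barrier that comes to 20.6 kcal/mol above the separated molecules, in electronic energy at ωB97M-V/def2-TZVP//B3LYP-D3(BJ)/def2-SVP in the gas phase.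

What does the motion of the nuclei do to this number? Zero-point energy is the vibrational energy that a molecule keeps even in its lowest state. With that term counted, the step has a barrier that comes to 22.2 kcal/mol above the separated molecules, in electronic energy with zero-point energy at ωB97M-V/def2-TZVP//B3LYP-D3(BJ)/def2-SVP in the gas phase. Enthalpy comes next, with a barrier that comes to 21.4 kcal/mol above the separated molecules, in enthalpy at ωB97M-V/def2-TZVP//B3LYP-D3(BJ)/def2-SVP in the gas phase.

Where does free energy place the saddle point? The harmonic treatment gives a barrier that comes to 37.3 kcal/mol above the separated molecules, in free energy (harmonic, 1 atm) at ωB97M-V/def2-TZVP//B3LYP-D3(BJ)/def2-SVP in the gas phase.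

How much hangs on the low modes? Their treatment after Grimme leaves a barrier that comes to 37.4 kcal/mol above the separated molecules, in free energy (low modes after Grimme, 1 atm) at ωB97M-V/def2-TZVP//B3LYP-D3(BJ)/def2-SVP in the gas phase.

And the standard state? Changing it in the harmonic treatment brings a barrier that comes to 35.4 kcal/mol above the separated molecules, in free energy (harmonic, 1 M) at ωB97M-V/def2-TZVP//B3LYP-D3(BJ)/def2-SVP in the gas phase. The same change with the Grimme low modes brings a barrier that comes to 35.5 kcal/mol above the separated molecules, in free energy (low modes after Grimme, 1 M) at ωB97M-V/def2-TZVP//B3LYP-D3(BJ)/def2-SVP in the gas phase.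

Where does the step lead?

The path has a reaction energy of -29.2 kcal/mol between the minima at the two ends of the path, in electronic energy at ωB97M-V/def2-TZVP//B3LYP-D3(BJ)/def2-SVP in the gas phase.

The path also has a reaction energy of -32.2 kcal/mol between the minima at the two ends of the path, in electronic energy at B3LYP-D3(BJ)/def2-SVP in the gas phase.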